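Student: What happens, bond by bond, when `[CH:8]#[C:3][C@:5]1(C)[CH2:7][NH:4]1` rearranges to `CC1=C=CCN1`, and how high is the climb?

Start with what the drawing shows. The reactant is a three-membered ring made of C5, N4 and C7. C5 carries four substituents: a methyl group, the ring nitrogen N4, the ring methylene C7 and the ethynyl group, whose inner carbon is C3 and whose terminal carbon is C8. C7 is a methylene end bonded to N4 and C5. N4 bears one hydrogen. With labels the step is written `C[C@:5]1([C:3]#[CH:8])[NH:4][CH2:7]1>>C[C:5]1=[C:3]=[CH:8][CH2:7][NH:4]1`. In the product a five-membered ring runs through C5, C3, C8, C7 and N4. To get there, C5-C7 breaks and C7-C8 forms, so the methylene moves from one end of the three-carbon unit to the other while staying attached to N4. The reacting atoms C5, C3, C8 and C7 make a ring of four at the transition state.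

What would one expect from the structures alone? The forecaster reasoned that the carbon-carbon bond of the small ring is weak and that its stretching would be helped by the lone pair on nitrogen and by the ethynyl group. It reasoned that the small ring would keep C7 away from C8 until the ring had largely opened. The forecaster therefore expected cleavage to come ahead of closure, in a path with one transition state but two discernible stages. The forecaster thought the product, with two cumulated double bonds bent into a five-membered ring, should be costly, so that the transition state would be late. The forecaster judged that breaking the ring bond should cost a great deal and that the neighbouring groups would trim that cost only in part.

Now walk along the path. Two conventions are needed for that: energies are given in electronic energy at B3LYP-D3(BJ)/def2-SVP in the gas phase, unless something else is named, and a barrier is counted from the minimum at the reactant end of the path. Also, the bond orders are of Wiberg's kind, in the IAO basis.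

Look at the two changing bonds near the start of the stretch: at 3% of the stretch of the path in which the bonds change the electronic energy at B3LYP-D3(BJ)/def2-SVP in the gas phase is 61.5 kcal/mol above the minimum at the reactant end of the path, with C7-C8 at 2.39 Å (bond order 0.05), C5-C7 at 1.56 Å (0.84).

Next, watch the same two distances and bond orders in the region of the energy maximum: at 50% of that stretch the energy is 73.7 kcal/mol, with C7-C8 at 2.02 Å (bond order 0.40), C5-C7 at 1.82 Å (0.39).

Where does the top lie? In the calculation, the transition state comes at 48% of the stretch of the path in which the bonds change. On its position: the blind forecast that the transition state would be late does not hold: judged by how far the bond changes have come, the transition state is central.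

How high is it? The calculation gives a barrier of 73.7 kcal/mol in electronic energy above the minimum at the reactant end of the path at B3LYP-D3(BJ)/def2-SVP in the gas phase. Single-point energies on the same geometries give a barrier of 71.9 kcal/mol in electronic energy above the minimum at the reactant end of the path at ωB97M-V/def2-TZVP//B3LYP-D3(BJ)/def2-SVP in the gas phase. On the height: the blind forecast of 42.0 kcal/mol for the barrier in electronic energy above the minimum at the reactant end of the path at B3LYP-D3(BJ)/def2-SVP in the gas phase came out 31.7 kcal/mol too low.

Do the two bonds take turns? The calculation says that C5-C7 reaches half of its change at 43% of the stretch of the path in which the bonds change, and that C7-C8 reaches half of its change at 59% of that stretch. On the sequence: the blind forecast that C5-C7 would change before C7-C8 along the path has the numbers leaning in its favour: they put C5-C7 ahead, though not by enough on every measure for a firm call. On the shape of the path: the forecast that the path would run in two stages does not hold: the path runs in one stage.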